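What is the barrier of the step `N#CC[C:7]1=[CH:6][C@@H:5](c2ccccc2)[N:9]=[N:3][CH2:2]1>>N#CC[C:7](/[CH:6]=[CH:5]/c1ccccc1)=[CH2:2].[N:9]#[N:3]`, and how does the number change with what is varied?

The answer starts from the drawn reactant. It has a six-membered ring. The ring holds a double bond between N9 and N3. C5, bonded to N9, carries a phenyl group and one hydrogen. C2, bonded to N3, is a plain methylene that links N3 to C7. C7 carries the cyanomethyl group and stands in a double bond to C6, and C6 is bonded to C5.

The step drawn here, read from left to right, is a retro-Diels-Alder loss of dinitrogen from a 3,6-dihydropyridazine to a diene.

Two bonds must break, C5-N9 and C2-N3. C6-C7 drops to a single bond, while C5-C6 and C7-C2 each rise to a double bond. N3 and N9 leave as dinitrogen, and the open chain keeps the phenyl group on C5 and the cyanomethyl group on C7.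

From the structures alone, one would expect the ring to split in one concerted motion, with six electrons moving in a cyclic array. The forecaster reasoned that the phenyl group should stabilise C5 as the C5-N9 bond stretches. The forecaster judged that this effect and the energy release should make the extrusion easier. The step was expected to be strongly downhill, since dinitrogen would form with an exceptionally strong triple bond and the diene would gain conjugation with the phenyl ring.

For the energies, unless something else is named, an energy here is an electronic energy at ωB97M-V/def2-TZVP on geometries from B3LYP-D3(BJ)/def2-SVP in the gas phase, and a barrier is counted from the reactant at its lowest located minimum.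

The ring opens over a barrier in electronic energy above the reactant at its lowest located minimum at ωB97M-V/def2-TZVP//B3LYP-D3(BJ)/def2-SVP in the gas phase that comes to 10.9 kcal/mol. The blind forecast of 27.0 kcal/mol for the barrier in electronic energy above the reactant at its lowest located minimum at ωB97M-V/def2-TZVP//B3LYP-D3(BJ)/def2-SVP in the gas phase was 16.1 kcal/mol too high.

That is one number for one saddle point. The geometries can stay as they are while the energy is evaluated again with other functionals and basis sets. On the geometries optimised at B3LYP-D3(BJ)/def2-SVP, the saddle point's and those of the minima on both sides, the barrier in electronic energy above the reactant at its lowest located minimum in the gas phase comes to 7.5 kcal/mol at B3LYP-D3(BJ)/def2-SVP, 9.1 kcal/mol at PBE0-D3(BJ)/def2-TZVP, 11.3 kcal/mol at ωB97X-D/6-311+G(d,p), 11.0 kcal/mol at ωB97X-D/def2-TZVP and 10.9 kcal/mol at ωB97M-V/def2-TZVP.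

The reference for the shifts is the level that produced the geometries. Taking the functionals in sequence, set against B3LYP-D3(BJ)/def2-SVP, PBE0-D3(BJ)/def2-TZVP//B3LYP-D3(BJ)/def2-SVP raises the barrier, counted from the reactant at its lowest located minimum, by 1.6 kcal/mol, both in electronic energy in the gas phase. The comparison continues with the next functional: set against B3LYP-D3(BJ)/def2-SVP, ωB97X-D/6-311+G(d,p)//B3LYP-D3(BJ)/def2-SVP raises the barrier, counted from the reactant at its lowest located minimum, by 3.8 kcal/mol, both in electronic energy in the gas phase. With the second basis set for that functional, set against B3LYP-D3(BJ)/def2-SVP, ωB97X-D/def2-TZVP//B3LYP-D3(BJ)/def2-SVP raises the barrier, counted from the reactant at its lowest located minimum, by 3.5 kcal/mol, both in electronic energy in the gas phase.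

The medium is varied last, with two continuum models for each of two solvents. Starting with one solvent, going from the gas phase to a conductor-like polarizable continuum model of acetonitrile at B3LYP-D3(BJ)/def2-SVP, in electronic energy, moves the barrier, counted from the reactant at its lowest located minimum, by 0.4 kcal/mol, which counts as about the same. Going from the gas phase to the SMD (solvation model based on density) continuum model of acetonitrile at B3LYP-D3(BJ)/def2-SVP, in electronic energy, moves the barrier, counted from the reactant at its lowest located minimum, by 0.8 kcal/mol, which counts as about the same. Turning to the other solvent, going from the gas phase to a conductor-like polarizable continuum model of toluene at B3LYP-D3(BJ)/def2-SVP, in electronic energy, moves the barrier, counted from the reactant at its lowest located minimum, by 0.3 kcal/mol, which counts as about the same. Going from the gas phase to the SMD (solvation model based on density) continuum model of toluene at B3LYP-D3(BJ)/def2-SVP, in electronic energy, moves the barrier, counted from the reactant at its lowest located minimum, by 0.7 kcal/mol, which counts as about the same.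

Where the step leads is the last question. The path ends with a -39.9 kcal/mol reaction energy in electronic energy between the minima at the two ends of the path at ωB97M-V/def2-TZVP//B3LYP-D3(BJ)/def2-SVP in the gas phase. The calculation also has a -37.5 kcal/mol reaction energy in electronic energy between the minima at the two ends of the path at B3LYP-D3(BJ)/def2-SVP in the gas phase. Last comes a -40.3 kcal/mol reaction energy in electronic energy between the separate, relaxed molecules of the two sides at ωB97M-V/def2-TZVP//B3LYP-D3(BJ)/def2-SVP in the gas phase. The blind forecast of -40.0 kcal/mol for the reaction energy in electronic energy between the separate, relaxed molecules of the two sides at ωB97M-V/def2-TZVP//B3LYP-D3(BJ)/def2-SVP in the gas phase was 0.3 kcal/mol too high, which counts as a hit.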